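Two molecules enter this step, and the reaction as drawn is `[BH3-:7][NH3+:8].Cc1cccc(/[CH:1]=[N:9]/C)c1>>[BH2:7][NH2:8].Cc1cccc([CH2:1][NH:9]C)c1`. In the first partner, B7 carries a formal negative charge and N8 a formal positive charge, with H7 on the boron and H8 on the nitrogen. In the second, C1 bears one hydrogen and an aryl ring with a methyl group in the meta position. C1 is doubly bonded to N9, which bears a methyl group. As drawn, from left to right, this step is a transfer of two hydrogens from an amine borane to an imine. Reading the drawing, H8-N9 and H7-C1 form, H8-N8 and B7-H7 break, and C1-N9 drops to a single bond.

The forecaster pictured a concerted transfer through a cyclic arrangement of atoms. It reasoned that H7 should move to C1 as a hydride and that H8 should move to N9 as a proton. The forecaster judged the two partners to be well matched in polarity. It expected this pairing to ease the barrier, because charge at one end should be offset by the transfer at the other. For the overall energy, the forecaster reasoned that H7-C1 and H8-N9 should replace B7-H7 and H8-N8. It also expected C1-N9 to become a single bond and B7-N8 to strengthen. The forecaster concluded that the step should release energy.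

The height of the barrier is the first question. Unless something else is named, an energy here is an electronic energy at ωB97M-V/def2-TZVP on geometries from B3LYP-D3(BJ)/def2-SVP in the gas phase, and a barrier is counted from the separated molecules. The calculation finds a 13.8 kcal/mol barrier in electronic energy above the separated molecules at ωB97M-V/def2-TZVP//B3LYP-D3(BJ)/def2-SVP in the gas phase. The blind forecast of 22.0 kcal/mol for the barrier in electronic energy above the separated molecules at ωB97M-V/def2-TZVP//B3LYP-D3(BJ)/def2-SVP in the gas phase came out 8.2 kcal/mol too high.

That figure is one of several for the same saddle point. Zero-point energy comes first, with a 12.0 kcal/mol barrier in electronic energy with zero-point energy above the separated molecules at ωB97M-V/def2-TZVP//B3LYP-D3(BJ)/def2-SVP in the gas phase. Enthalpy then gives an 11.2 kcal/mol barrier in enthalpy above the separated molecules at ωB97M-V/def2-TZVP//B3LYP-D3(BJ)/def2-SVP in the gas phase. Free energy brings a 23.8 kcal/mol barrier in free energy (harmonic, 1 atm) above the separated molecules at ωB97M-V/def2-TZVP//B3LYP-D3(BJ)/def2-SVP in the gas phase. The treatment of low modes after Grimme gives each vibration an entropy between that of a harmonic oscillator and that of a free rotor, the softer vibrations lying nearer the rotor, while zero-point energy and enthalpy stay harmonic. This treatment yields a 24.1 kcal/mol barrier in free energy (low modes after Grimme, 1 atm) above the separated molecules at ωB97M-V/def2-TZVP//B3LYP-D3(BJ)/def2-SVP in the gas phase. A change of standard state brings a 21.9 kcal/mol barrier in free energy (harmonic, 1 M) above the separated molecules at ωB97M-V/def2-TZVP//B3LYP-D3(BJ)/def2-SVP in the gas phase. Applied there, the low-mode treatment yields a 22.2 kcal/mol barrier in free energy (low modes after Grimme, 1 M) above the separated molecules at ωB97M-V/def2-TZVP//B3LYP-D3(BJ)/def2-SVP in the gas phase.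

The functional and basis set are the remaining variable, on unchanged geometries. With the saddle point and the minima on both sides kept as optimised at B3LYP-D3(BJ)/def2-SVP, the barrier in electronic energy above the separated molecules in the gas phase comes to 6.8 kcal/mol at B3LYP-D3(BJ)/def2-SVP, 12.5 kcal/mol at M06-2X/def2-TZVP, 11.6 kcal/mol at ωB97X-D/6-311+G(d,p) and 13.8 kcal/mol at ωB97M-V/def2-TZVP. Set against the geometry's own level, going from B3LYP-D3(BJ)/def2-SVP to M06-2X/def2-TZVP//B3LYP-D3(BJ)/def2-SVP, in electronic energy in the gas phase, raises the barrier, counted from the separated molecules, by 5.7 kcal/mol. In the same comparison, going from B3LYP-D3(BJ)/def2-SVP to ωB97X-D/6-311+G(d,p)//B3LYP-D3(BJ)/def2-SVP, in electronic energy in the gas phase, raises the barrier, counted from the separated molecules, by 4.8 kcal/mol.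

The step ends in the two products. The path shows a reaction energy of -20.9 kcal/mol in electronic energy between the minima at the two ends of the path at ωB97M-V/def2-TZVP//B3LYP-D3(BJ)/def2-SVP in the gas phase. The geometry's own level gives a reaction energy of -17.9 kcal/mol in electronic energy between the minima at the two ends of the path at B3LYP-D3(BJ)/def2-SVP in the gas phase. The two sides show a reaction energy of -25.2 kcal/mol in electronic energy between the separate, relaxed molecules of the two sides at ωB97M-V/def2-TZVP//B3LYP-D3(BJ)/def2-SVP in the gas phase. The blind forecast of -17.0 kcal/mol for the reaction energy in electronic energy between the separate, relaxed molecules of the two sides at ωB97M-V/def2-TZVP//B3LYP-D3(BJ)/def2-SVP in the gas phase came out 8.2 kcal/mol too high.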